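The forecaster saw the two drawn reactants, the drawn product and the list of bonds that change, together with the method and the question asked. It saw no optimised geometry, no energy, no bond order and no charge. The whole step reads `COC(=O)[C:9](C)=[N+:8]=[N-:4].N#C[C:7]#[CH:2]>>COC(=O)[C@:9]1(C)[N:8]=[N:4][CH:2]=[C:7]1C#N`. To name the molecules: partner A is `COC(=O)[C:9](C)=[N+:8]=[N-:4]`, which bears N4, N8 and C9, and partner B is `[CH:2]#[C:7]C#N`, which bears C2 and C7.

What anyone can read off these drawings is short. C9 carries a methyl group and a methyl ester group and is joined to N8, which is joined to the terminal N4. C7 carries the cyano group, and C2 carries the only hydrogen of its molecule. C9-C7 forms and N4-C2 forms, so a five-membered ring closes, made of C9, N8, N4, C2 and C7. In the product C9 bears four substituents other than hydrogen, C9-N8 drops to a single bond, and C7-C2 drops to a double bond.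

From here the forecaster reasoned toward a barrier. It reasoned that the ester group on C9 would draw electron density out of the diazo unit and would leave C9 a weaker nucleophile. The cyano group was thought to make the alkyne electron-poor, which should help the addition. The forecaster argued that the s-cis ester would conjugate with the diazo unit and would stabilise the reactant, so that the climb should become somewhat greater. The forecaster concluded that counting from the complex of the two molecules should make the climb greater again than counting from free molecules.

On the two forming bonds, the forecaster thought that C9 would be adding at the electronically less suitable alkyne carbon, where methyl, ester and cyano groups would converge. It therefore expected C9-C7 to be the longer contact at the saddle point and N4-C2 the shorter one. The forecaster judged that contacts of such length and a partly bent alkyne should go with a transition state midway along the path.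

The geometry comes first. The five reacting atoms form the ring at the saddle point, with the ester carbonyl group s-cis to the C9-N8 bond, and the optimised structure has C9-C7 measuring 2.31 Å at the transition state. For this carbon-carbon contact, the forecast of 2.38 Å for C9-C7 was 0.07 Å too long, which counts as a hit. At the far end of the path the same pair of atoms is found with C9-C7 measuring 1.51 Å at the product end of the path. The nitrogen end of the ring shows N4-C2 measuring 2.12 Å at the transition state. The forecast of 2.22 Å for N4-C2 was 0.10 Å too long, which counts as a hit. Its final value is N4-C2 measuring 1.42 Å at the product end of the path.

The height of the saddle point is the next question, and it needs a convention: the level is ωB97M-V/def2-TZVP//B3LYP-D3(BJ)/def2-SVP in the gas phase and the energies are given in electronic energy, unless something else is named; a barrier is counted from the complex of the two partners. One way of taking the climb apart starts from the free molecules, where the 18.8 kcal/mol of electronic energy to distort partner A, the 11.3 kcal/mol of electronic energy to distort partner B and the electronic interaction energy of -19.7 kcal/mol between them add up to the barrier of 10.4 kcal/mol in electronic energy above the separated molecules at B3LYP-D3(BJ)/def2-SVP in the gas phase. Of the two distortion terms, the electronic distortion energy of partner B at B3LYP-D3(BJ)/def2-SVP in the gas phase, 11.3 kcal/mol, is smaller than that of partner A, 18.8 kcal/mol. From the complex, the calculation finds a barrier of 18.7 kcal/mol in electronic energy above the complex of the two partners at ωB97M-V/def2-TZVP//B3LYP-D3(BJ)/def2-SVP in the gas phase. As to that height, the blind forecast of 15.0 kcal/mol for the barrier in electronic energy above the complex of the two partners at ωB97M-V/def2-TZVP//B3LYP-D3(BJ)/def2-SVP in the gas phase was 3.7 kcal/mol too low. Beyond the saddle point lies the ring, with a -44.5 kcal/mol reaction energy in electronic energy between the minima at the two ends of the path at ωB97M-V/def2-TZVP//B3LYP-D3(BJ)/def2-SVP in the gas phase.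

What remains is how far the bonding has changed at the saddle point. A word on the measures used: bond orders are Wiberg bond orders in the IAO basis and charges are IAO charges, at B3LYP-D3(BJ)/def2-SVP. The new bonds appear with a C9-C7 bond order of 0.26 at the transition state and an N4-C2 bond order of 0.35. Expressed as shares of the full change, C9-C7 has made 26% of its change in bond order, and N4-C2 has made 31% of its change in bond order. Over the pair, the two forming bonds have made 28% of their change in bond order on average. The computed path adds a synchronicity of 0.92 at the transition state, and the path has a single stage. Concerning the place of the saddle point along that path, the blind forecast that the transition state would be central does not hold: the saddle point is early.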